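Structures first: `C[C@:1]1([CH:2]=O)[CH:9]=[CH:7][CH:4]=[C:8]1F>>C[C:1]1=[CH:9][CH:7]=[CH:4][C@@:8]1(F)[CH:2]=O`. The ring in the reactant is five-membered. C1 is its saturated carbon and carries a methyl group and the formyl carbon C2. Right next to it stands C8, which carries the fluorine and is doubly bonded to C4. On the other side of C1 lies C9, doubly bonded to C7.

Now the bonds. C2-C8 forms and C2-C1 breaks. In the same step C1-C9 rises to a double bond, C4-C7 rises to a double bond, C8-C4 drops to a single bond and C7-C9 drops to a single bond. In the product C8 is the saturated carbon, with fluorine and the formyl group on it, and the methyl group sits on the alkene carbon C1.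

The step drawn here, read from left to right, is a [1,5]-sigmatropic shift of an acyl group around a cyclopentadiene ring.

What could be guessed from the drawing alone? The forecaster reasoned that the formyl group should migrate comparatively easily because the carbonyl carbon could bridge C1 and C8 with its pi system. It expected a moderate barrier. The forecaster argued that a methyl group on an alkene carbon should stabilise the double bond. It also reasoned that fluorine should be more comfortable on a saturated carbon than on a doubly bonded one. The product should therefore lie below the reactant.

Before any numbers, the convention: here the level is ωB97M-V/def2-TZVP//B3LYP-D3(BJ)/def2-SVP in the gas phase, energies are told in electronic energy and a barrier is measured from the reactant at its lowest located minimum, save where something else is named. The calculation arrives at a 17.2 kcal/mol barrier at ωB97M-V/def2-TZVP//B3LYP-D3(BJ)/def2-SVP in the gas phase, in electronic energy, above the reactant at its lowest located minimum. The blind forecast of 21.0 kcal/mol for the barrier in electronic energy above the reactant at its lowest located minimum at ωB97M-V/def2-TZVP//B3LYP-D3(BJ)/def2-SVP in the gas phase lies 3.8 kcal/mol over the calculated value.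

Next I go through the kinds of energy for this same saddle point. Zero-point energy enters with a 16.2 kcal/mol barrier at ωB97M-V/def2-TZVP//B3LYP-D3(BJ)/def2-SVP in the gas phase, in electronic energy with zero-point energy, above the reactant at its lowest located minimum. Enthalpy comes next, as a 15.8 kcal/mol barrier at ωB97M-V/def2-TZVP//B3LYP-D3(BJ)/def2-SVP in the gas phase, in enthalpy, above the reactant at its lowest located minimum.

The free energy of activation is the difference in free energy between the transition state and the reactant.

The harmonic treatment gives a 16.8 kcal/mol barrier at ωB97M-V/def2-TZVP//B3LYP-D3(BJ)/def2-SVP in the gas phase, in free energy (harmonic, 1 atm), above the reactant at its lowest located minimum. Grimme's handling of the low modes brings a 16.6 kcal/mol barrier at ωB97M-V/def2-TZVP//B3LYP-D3(BJ)/def2-SVP in the gas phase, in free energy (low modes after Grimme, 1 atm), above the reactant at its lowest located minimum. On to the standard state, where the harmonic count stands as a 16.8 kcal/mol barrier at ωB97M-V/def2-TZVP//B3LYP-D3(BJ)/def2-SVP in the gas phase, in free energy (harmonic, 1 M), above the reactant at its lowest located minimum. The low-mode count at that state stands as a 16.6 kcal/mol barrier at ωB97M-V/def2-TZVP//B3LYP-D3(BJ)/def2-SVP in the gas phase, in free energy (low modes after Grimme, 1 M), above the reactant at its lowest located minimum.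

Where does the count start? The end of the path is a zero of its own, and it carries a 17.2 kcal/mol barrier at ωB97M-V/def2-TZVP//B3LYP-D3(BJ)/def2-SVP in the gas phase, in electronic energy, above the minimum at the reactant end of the path.

Last, where the step leads. The path ends with a reaction energy of 2.1 kcal/mol at ωB97M-V/def2-TZVP//B3LYP-D3(BJ)/def2-SVP in the gas phase, in electronic energy, between the minima at the two ends of the path. The geometry level has a reaction energy of 3.1 kcal/mol at B3LYP-D3(BJ)/def2-SVP in the gas phase, in electronic energy, between the minima at the two ends of the path. The step also shows a reaction energy of 2.1 kcal/mol at ωB97M-V/def2-TZVP//B3LYP-D3(BJ)/def2-SVP in the gas phase, in electronic energy, between the reactant and the product, each at its lowest located minimum. The blind forecast of -6.0 kcal/mol for the reaction energy in electronic energy between the reactant and the product, each at its lowest located minimum at ωB97M-V/def2-TZVP//B3LYP-D3(BJ)/def2-SVP in the gas phase lies 8.1 kcal/mol under the calculated value.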